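In `C[C@@H:7]1[C:6](=O)[CH:4]=[C:8]1[N+](=O)[O-]>>C/[CH:7]=[C:8](\[N+](=O)[O-])[CH:4]=[C:6]=O`, a methyl group and a hydrogen sit on C7, a nitro group sits on C8, a hydrogen sits on C4, and C6 bears the carbonyl oxygen. The step drawn here, read from left to right, is an electrocyclic ring opening of a cyclobutenone to a vinylketene. The reactant is a four-membered carbocycle with a ketone and one ring double bond. Its ring runs C6, C4, C8, C7, with the double bond between C4 and C8 and a stereocentre at C7. The product is an open chain of the same atoms, in which C6 is doubly bonded to its oxygen and to C4. C6-C7 breaks, and no bond forms between atoms that were unbonded. C6-C4 rises to a double bond, C8-C7 rises to a double bond, and C4-C8 drops to a single bond. Across C8-C7, the drawing places the methyl group on the same side as the nitro group. The comparison is of electronic energies in the gas phase; by reaction energy is meant the difference between the minima at the two ends of the path; both levels are run on one set of geometries, from B3LYP-D3(BJ)/def2-SVP. This step's reaction energy reads -7.0 kcal/mol at M06-2X/def2-TZVP and -4.2 kcal/mol at ωB97M-V/def2-TZVP: a shift of +2.8 kcal/mol. Over 127 counted steps of this class, the same change of level shifts the reaction energy by +2.6 kcal/mol in the median, by +2.1 kcal/mol to +3.4 kcal/mol in eight of ten; this step is among those counted and lies inside that span. For a further step in this class, the class's rule gives that step's reaction energy at ωB97M-V/def2-TZVP as the one at M06-2X/def2-TZVP plus 2.6 kcal/mol, with a margin of 0.8 kcal/mol (how far that span reaches from its median); the margin tells how well the one level can stand in for the other in this class, not how accurate either is. On this step: -7.0 kcal/mol plus 2.6 kcal/mol gives -4.4 kcal/mol; the calculation at ωB97M-V/def2-TZVP has -4.2 kcal/mol, a gap of 0.2 kcal/mol, inside the margin.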